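Let us start with what you can read off the drawings. The first partner is `C=[C:8]=[N:7]C`: a terminal methylene carbon is double-bonded to C8, C8 is double-bonded to N7, and N7 carries a methyl group. The second partner is `O=[N:2][OH:9]`: N2 holds a doubly bonded oxygen on one side and the hydroxyl oxygen O9 on the other. The product is `C=[C:8]([N:7](C)[N:2]=O)[OH:9]`. Compare the drawings and you have the list of events. N7-N2 forms. C8-O9 forms. O9-N2 breaks. N7-C8 drops to a single bond. The four atoms N7, C8, O9 and N2 close a ring of four at the transition state.

What would you guess from the structures alone? A forecaster who saw nothing else reasoned that the lone pair on N7 would reach for N2, which it thought to be the electron-accepting atom of the acid. The forecaster judged O9 a weak nucleophile, so it expected the bond from O9 to carbon to come second. O9 should then depart from N2 as a hydroxide-like group and collapse onto C8. The forecaster therefore pictured two stages through one transition state, and it expected that transition state to be central. For the barrier, the forecaster argued that a four-membered array and charge separation should cost energy, while it thought that the weak bond being broken should keep the price in check.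

Now we walk the path. Two conventions before any number. On the energies, what follows is electronic energy at B3LYP-D3(BJ)/def2-SVP in the gas phase wherever nothing else is named, with each barrier counted from the complex of the two partners. On the bonds, by bond order is meant the Wiberg bond order in the IAO basis.

Where do the four ring atoms stand on the way up? Look at the two new contacts and at the old bond between oxygen and nitrogen: 25% into the stretch of the path in which the bonds change, the electronic energy at B3LYP-D3(BJ)/def2-SVP in the gas phase stands at 30.6 kcal/mol above the complex of the two partners; N7-N2 is 2.18 Å long (bond order 0.21), C8-O9 is 2.11 Å long (0.17), O9-N2 is 1.81 Å long (0.61).

How high is the top? The calculation gives a 32.6 kcal/mol barrier in electronic energy above the complex of the two partners at B3LYP-D3(BJ)/def2-SVP in the gas phase. On the same geometry it gives a 40.3 kcal/mol barrier in electronic energy above the complex of the two partners at ωB97M-V/def2-TZVP//B3LYP-D3(BJ)/def2-SVP in the gas phase. As for the estimate, the blind forecast of 27.0 kcal/mol for the barrier in electronic energy above the complex of the two partners at B3LYP-D3(BJ)/def2-SVP in the gas phase came out 5.6 kcal/mol too low.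

And where on the path is that top? The calculation places it plainly: the transition state lies at 32% of the stretch of the path in which the bonds change. On its position, the blind forecast that the transition state would be central does not hold: judged by how far the bond changes have come, the transition state is early.

Next, go past the summit and look at the same three distances again, asking what is left of the acid's own bond and what the hydroxyl oxygen now holds on to: 76% into the stretch of the path in which the bonds change, the electronic energy at B3LYP-D3(BJ)/def2-SVP in the gas phase stands at -4.6 kcal/mol above the complex of the two partners; N7-N2 is 1.70 Å long (bond order 0.80), C8-O9 is 1.38 Å long (1.01), O9-N2 is 2.23 Å long (0.06).

Do the bonds change in separate episodes? On the shape of the path, the blind forecast that the path would run in two stages does not hold: along the path the bonds change in one stage.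

Which of the two new bonds moves ahead of the other? On the sequence, the forecast that N7-N2 would change before C8-O9 along the path meets numbers that point both ways: the bond orders put N7-N2 slightly ahead on the way up, but past the summit they lean against the forecast and put C8-O9 ahead, and neither bond leads by enough on every measure for a firm call.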